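`[Cl:4][C:9][Cl:3].CC[C:2]#[CH:1]>>CC[C:2]1=[CH:1][C:9]1([Cl:4])[Cl:3]`

`[Cl:4][C:9][Cl:3].[CH:1]#[CH:2]>>[Cl:4][C:9]1([Cl:3])[CH:1]=[CH:2]1`

The pair shown is made of two reactions of a single class: from left to right as drawn, an addition of a singlet carbene to an alkyne (a cyclopropene forms) each time.

Both reactions have the same carbene on the left-hand side: C9, a carbon carrying the two chlorine atoms Cl3 and Cl4. The other molecule there is an alkyne, with C1 and C2 as the two carbons of the triple bond. In the ethyl member that molecule is a terminal alkyne, in the hydrogen member acetylene. The right-hand side of each reaction holds one molecule, a cyclopropene, whose three-membered ring is made of C1, C2 and C9. That ring has two bonds the left-hand side lacks: C9-C1 and C9-C2 form. No bond breaks, and C1-C2 drops from a triple to a double bond. The one group that is changed stands on C2: an ethyl group in the ethyl member, a hydrogen atom in the hydrogen member. On both sides of each reaction it sits directly on C2, an atom whose bonds change.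

Reaction energies are ranked with their signs, the more negative being the lower, and not ranked at 1.0 kcal/mol or less apart; the four reaction energies are computed at B3LYP-D3(BJ)/def2-SVP for the gas phase; a reaction energy is, for both members, the difference between the separate, relaxed molecules of the two sides, left-hand side subtracted from right-hand side; reactants and products keep the structures optimised at B3LYP-D3(BJ)/def2-SVP, where their harmonic frequencies are computed as well; the conditions behind a free energy are an ideal gas at 1 atm for each molecule, and 298.15 K; two molecules end as one in both reactions: translation and rotation are given up for vibration, a loss of entropy that the free energy counts and the electronic energy does not.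

The ethyl member has a reaction energy of -72.4 kcal/mol in electronic energy, the hydrogen member one of -69.8 kcal/mol: the ethyl member is lower in reaction energy by 2.6 kcal/mol.

In free energy the ethyl member shows a reaction energy of -57.0 kcal/mol, the hydrogen member one of -55.5 kcal/mol: a difference of 1.5 kcal/mol, and the ethyl member lies lower.

On paper, the hydrogen member's reaction forwards and the ethyl member's backwards add up to an exchange, whose energy is the hydrogen member's reaction energy less the ethyl member's.

On going from electronic energy to free energy the reaction energy of the ethyl member shifts by +15.4 kcal/mol, the one of the hydrogen member by +14.3 kcal/mol: the difference goes from +2.6 kcal/mol to +1.5 kcal/mol, a change of 1.1 kcal/mol.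

In this class, where 177 pairs of 135 reactions are counted, the median sizes are 15.8 kcal/mol for the shift of a reaction energy and 0.5 kcal/mol for the change of a difference; in eight pairs out of ten the change stays at 1.0 kcal/mol or less; 79 pairs can be ranked in electronic energy, and in free energy the ranking is unchanged in 53, reversed in none and lost, as too close, in 26; that count includes this pair.

On a further pair from this class, estimate the difference in free energy by the one in electronic energy; eight times out of ten the two lie within 1.0 kcal/mol; in 53 of the 79 ranked pairs the lower member stays the same; one reaction energy alone shifts by 15.8 kcal/mol in the median, at least double the 0.5 kcal/mol of a difference; agreement between the two settings is counted; the accuracy of the harmonic treatment is a separate matter.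

This pair: a change of 1.1 kcal/mol in the difference, outside the 1.0 kcal/mol that covers eight pairs in ten; in electronic energy as in free energy, the lower reaction energy belongs to the ethyl member.

How often such an estimate holds was counted on some computed cases of the class; for further cases it may hold less often.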